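`CC(C)(C)c1cccc(-[c:1]2[n:3][s:8][c:2](=O)[o:4]2)c1`

A benzene ring carrying a tert-butyl group is joined, at the position meta to that group, to C1 of a five-membered heterocycle: `CC(C)(C)c1cccc(-[c:1]2[n:3][s:8][c:2](=O)[o:4]2)c1>>CC(C)(C)c1cccc([C:1]#[N+:3][S-:8])c1.O=[C:2]=[O:4]`. The step drawn here, read from left to right, is a loss of carbon dioxide from a 1,3,4-oxathiazol-2-one to a nitrile sulfide.

Going round the heterocycle of `CC(C)(C)c1cccc(-[c:1]2[n:3][s:8][c:2](=O)[o:4]2)c1`, C1 is bonded to N3, N3 to S8, S8 to C2, C2 to O4, and O4 back to C1. C1 bears the aryl group as its one substituent outside the ring. C2 bears a carbonyl oxygen outside the ring; that oxygen has no label, and it stays on C2 throughout. N3, S8 and O4 bear no substituents. No atom of the tert-butyl group is bonded to a reacting atom, and nothing on the benzene ring changes as drawn.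

Two bonds of the heterocycle break: C1-O4 and S8-C2. The bond between C2 and O4 stays, and C2-O4 rises to a double bond. The fragment that leaves is carbon dioxide, `O=[C:2]=[O:4]`, with C2 now doubly bonded to each of its two oxygens. The other fragment, `CC(C)(C)c1cccc([C:1]#[N+:3][S-:8])c1`, is an open chain of C1, N3 and S8 with the aryl group still on C1. C1-N3 is drawn there as a triple bond, N3 bears a formal positive charge, and S8, now bonded to N3 alone, bears a formal negative charge.

On geometries from B3LYP-D3(BJ)/def2-SVP throughout: electronic energies in the gas phase, with barriers from the reactant at its lowest located minimum. -0.7 kcal/mol: by so much this step's barrier moves from B3LYP-D3(BJ)/def2-SVP, 33.3 kcal/mol, to B3LYP-D3(BJ)/def2-TZVP, 32.6 kcal/mol. Over 97 steps of the class, computed alike, that change has a median of -0.6 kcal/mol; its middle eight tenths run from -0.8 kcal/mol to -0.3 kcal/mol: this step lies inside that span. A next step of this class computed alike: its barrier at B3LYP-D3(BJ)/def2-SVP plus the class's median, give or take 0.3 kcal/mol, is what to expect at B3LYP-D3(BJ)/def2-TZVP: it held in eight of ten or more of these steps. This step's own sum, 32.7 kcal/mol, misses its barrier at B3LYP-D3(BJ)/def2-TZVP by 0.1 kcal/mol: within the allowance. This step's barrier is better taken from ωB97M-V/def2-TZVP, which on the same geometries gives 40.8 kcal/mol.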